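`CC(C)c1cccc(-[n:2]2[n:9][n:3][c:8](C)[n:5]2)c1`

Nothing new has to be made between separate atoms here; all that has to go is a pair of ring bonds. C8-N3 breaks and N2-N9 breaks, in the same step, and that takes N3 and N9 out of the ring as a unit.

The reactant is `CC(C)c1cccc(-[n:2]2[n:9][n:3][c:8](C)[n:5]2)c1`. Its core is a five-membered ring of four nitrogens and one carbon. Walking round it from the substituted nitrogen: N2, N9, N3, C8, N5, and back to N2. N5 therefore lies between N2 and C8 on one side, while N9 and N3 lie between them on the other.

Two groups sit on the ring. N2 carries an aryl group, a benzene ring with an isopropyl group meta to the carbon attached to N2. C8 carries a methyl group. N3, N5 and N9 carry no substituent, and neither do the two atoms that leave.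

The main product is `CC(C)c1cccc([N-:2][N+:5]#[C:8]C)c1`, an open chain that runs from the aryl group through N2, N5 and C8 to the methyl group. N2 and N5 stay bonded to each other. As drawn, N2 has a formal negative charge and N5 a formal positive charge, and the molecule as a whole stays neutral. C8-N5 appears as a triple bond in this chain.

The aryl group stays on N2, with its isopropyl group still meta, and the benzene ring is untouched. The methyl group stays on C8, which now has only N5 and that methyl carbon as neighbours.

The second product is `[N:3]#[N:9]`, dinitrogen, made of N3 and N9 alone. N9-N3 appears as a triple bond in it.

As drawn, this reaction is a loss of dinitrogen from a 2,5-disubstituted tetrazole to a nitrile imine; a card of that class is counted over 39 such reactions that we have computed ourselves, each with a path that joins its two ends; all of them have an acceptor group, an alkyl group or a substituted alkyl group as their varied group; of this reaction the same holds, and the card was counted without it. Energies are electronic energies at ωB97M-V/def2-TZVP//B3LYP-D3(BJ)/def2-SVP in the gas phase; a barrier counts from the minimum at the reactant end of the path. From 45.7 kcal/mol to 52.9 kcal/mol run the middle eight tenths of the card's barriers; their median, 51.5 kcal/mol, is what the card estimates for this reaction. As an estimate for a member left out, the median of the others has a mean absolute error of 2.3 kcal/mol; for 79% of the members it lies within two kcal/mol. For this reaction the calculation gives a barrier of 47.1 kcal/mol. Against the card's middle eight tenths this barrier lies inside the span. The estimate missed by 4.4 kcal/mol, too high; that is larger than the card's mean error of 2.3 kcal/mol. At the saddle point, C8-N3: between 1.78 Å and 1.83 Å in eight of ten of the card's reactions, 1.81 Å in their median, which is the estimate, 1.78 Å in the calculation, 0.03 Å apart; N2-N9: between 2.13 Å and 2.26 Å in eight of ten of the card's reactions, 2.16 Å in their median, which is the estimate, 2.19 Å in the calculation, 0.03 Å apart. As judged by how far its bonds have changed, the saddle point is late.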